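`CC(=O)O/[CH:7]=[CH:9]/[CH2:2][SiH2:5]C>>CC(=O)O[C@@H:7]([SiH2:5]C)[CH:9]=[CH2:2]`

`C[SiH2:5][CH2:2]/[CH:9]=[CH:7]/c1ccc(F)cc1>>C[SiH2:5][C@H:7](c1ccc(F)cc1)[CH:9]=[CH2:2]`

Read from left to right, both reactions drawn here are of one class: each is a 1,3-silyl shift of an allylsilane.

The silicon end stays the same in both reactions: Si5 carries one methyl group and two hydrogens, and it is bonded to C2, the methylene carbon of a three-carbon chain that runs C2, C9, C7, with a double bond between C9 and C7. The bond changes are also shared by the acetoxy member and the 4-fluorophenyl member. The Si5-C7 bond forms and the Si5-C2 bond breaks. The C2-C9 bond rises to a double bond, and the C9-C7 bond drops to a single bond. The one group that is changed sits directly on C7, an atom that gains a bond to silicon. In the acetoxy member, C7 holds an oxygen, and that oxygen carries an acetyl group. In the 4-fluorophenyl member, C7 holds a carbon of a benzene ring, with fluorine on the ring carbon opposite. Each product has a vinyl group, C9 double-bonded to the methylene carbon C2, attached to C7. There, C7 carries four different partners: Si5, C9, one hydrogen and the acetoxy or 4-fluorophenyl group. Si5 keeps its methyl group and two hydrogens.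

Both kinds of energy are computed on one set of geometries, optimised at B3LYP-D3(BJ)/def2-SVP, with the harmonic frequencies from there; the level B3LYP-D3(BJ)/def2-SVP and the gas phase apply to every barrier here; the zero of both barriers is the reactant at its lowest located minimum; which barrier is the lower is said only for gaps over 1.0 kcal/mol; a zero-point-corrected energy holds the electronic energy and the zero-point energy of the harmonic vibrations. The acetoxy member comes to a barrier of 56.2 kcal/mol in electronic energy, the 4-fluorophenyl member to one of 47.9 kcal/mol; between the two lies a gap of 8.3 kcal/mol, the 4-fluorophenyl member being the lower. In the zero-point-corrected energy, the acetoxy member has a barrier of 55.0 kcal/mol and the 4-fluorophenyl member one of 46.7 kcal/mol: the two lie 8.3 kcal/mol apart, and the 4-fluorophenyl member has the lower barrier. Going from electronic energy to the zero-point-corrected energy, the barrier of the acetoxy member moves by -1.2 kcal/mol, that of the 4-fluorophenyl member by -1.2 kcal/mol: taken as the 4-fluorophenyl member's barrier less the acetoxy member's, the gap is -8.3 kcal/mol before the change and after, the same to the tenth. Taking the counted pairs of the class together, 245 pairs of 186 reactions, 1.0 kcal/mol is the median size of a barrier's move and 0.1 kcal/mol that of a gap's; eight of ten gaps move by 0.2 kcal/mol or less; counted over the 158 pairs whose gap is called in electronic energy: the same order in the zero-point-corrected energy in 152, the other order in none, too close to call in 6; the count takes in this pair too. Turning to a further pair of the class, what the gap is in electronic energy serves as the estimate in the zero-point-corrected energy, and eight of ten stay within 0.2 kcal/mol of that; against a gap's 0.1 kcal/mol, a barrier's own median move is 1.0 kcal/mol: twice as much or more; what is counted is what the change of the kind of energy does to a pair's gap, not the error of the harmonic treatment. The gap of this pair moves by 0.0 kcal/mol, which lies within the 0.2 kcal/mol that covers eight cases of ten; the order of the two holds, with the 4-fluorophenyl member the lower in electronic energy as in the zero-point-corrected energy.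

How often such an estimate holds was counted on some computed cases of the class; for further cases it may hold less often.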